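`[Au+:5]<-1(<-[P:4](C(C)C)(C(C)C)C(C)C)<-[C:1](#[C:3]1c1c([NH2:2])ncc(c1)/C=C/C(Nc1ccc(OC)cc1)=O)C`

The organic partner is a pyridine with an amino group, N2, on the carbon beside the ring nitrogen and an alkyne, C3-C1, on the next ring carbon; C1 carries a methyl group, and further round the ring stands an acrylamide ending in a methoxyphenyl group. It sits on gold, Au5, through C3 and C1. The step reads:

`[Au+:5]<-1(<-[P:4](C(C)C)(C(C)C)C(C)C)<-[C:1](#[C:3]1c1c([NH2:2])ncc(c1)/C=C/C(Nc1ccc(OC)cc1)=O)C>>[Au:5]([C:3]1c2c(ncc(/C=C/C(=O)Nc3ccc(OC)cc3)c2)[NH2+:2][C:1]=1C)<-[P:4](C(C)C)(C(C)C)C(C)C`

An arrow in the drawing marks a ligand atom that lends electrons to the metal, and arrows from neighbouring carbons stand together for one side-on hold. In the starting complex Au5 carries triisopropylphosphine, alongside the alkyne. As the drawing has it, C1-N2 forms, and Au5-C1 breaks. The step is the closure of a five-membered ring by a neighbouring heteroatom on a gold-bound alkyne. The new ring contains N2, C1, C3 and the pair of pyridine carbons that join them. The structures and energies rest on OrbMol v2, a neural network potential. The whole is a singly charged cation, computed without a counterion.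

The forecaster was given the structures, the type of step, the method and a remark on the start, and no number. The forecaster kept the phosphine on gold throughout, judged its isopropyl groups too remote from the closing ring to add much cost, and had the gold slip from C1 toward C3, leaving C1 electrophilic and C3 a gold-bound vinyl carbon. It rated N2 a poor nucleophile, its electrons being spread into an electron-poor pyridine that also carries the acrylamide, and it saw that nitrogen having to twist and pyramidalise before attack. The forecaster judged the endo closure awkward, given the rigid tether and the strong bending demanded of the alkyne, and it reasoned that the methyl group on C1 added mild hindrance while lending that carbon a little support for positive charge, which together pointed to a substantial barrier. In the product it placed the charge on a tetrahedral ammonium nitrogen no longer sharing its electrons with the ring, with nothing in the gas phase to remove a proton, and it judged the gold-vinyl bond and the new carbon-nitrogen bond only a partial repayment, making the step mildly uphill. The forecaster reasoned that an uphill step implied a fairly late saddle point, with the new bond well advanced and the gold already drawing away from C1 toward the nonbonded separation of the product.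

OrbMol v2 was fitted to ωB97M-V/def2-TZVPD, and a small network taught at that level on similar steps corrected the electronic energies. Zero-point energy is left out of the electronic energies. The scale is gas-phase electronic energy, from the starting minimum. The step demands a climb of 18.4 kcal/mol to the saddle point. The barrier comes from a single starting conformer. The guess for the barrier, 23.0 kcal/mol, came out 4.6 kcal/mol too high. The end lies 3.1 kcal/mol below the start. For the end minus the start the guess came to 7.0 kcal/mol, 10.1 kcal/mol too high.

At the top C1-N2 is 2.28 Å, at the finish 1.52 Å. On C1-N2 in the transition state the forecaster named 1.90 Å, which is 0.38 Å too short. Au5-C1 comes to 2.75 Å at the top, against 2.33 Å at the outset and 3.07 Å at the finish. The forecast of 2.75 Å for Au5-C1 at the transition state met the computed value. In the drawn product, C3-C1 is a double bond and Au5-C3 the only carbon contact on gold. C3-C1 is 1.22 Å at the outset, 1.26 Å at the top and 1.34 Å at the finish. At the outset Au5-C3 is 2.31 Å, at the top 2.11 Å, at the finish 2.07 Å. The angle Au5-C3-C1 reads 107° at the top, against 76° at the outset and 128° at the finish, and the angle P4-Au5-C3 is 176° at the top and 179° at the finish. Only this one step of the cycle was calculated.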